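Question: in the step `C/[N:8]=[C:1](c1ccncc1)/[CH:6]=[C:5](/C)[O:2][C:7](C)=O>>C[N:8](/[C:1](c1ccncc1)=[CH:6]\[C:5](C)=[O:2])[C:7](C)=O`, which atoms change partners, and what stands on each side?

N8-C7 has to be made and O2-C7 has to be broken. As drawn, from left to right, this step is a 1,5-shift of an acyl group from oxygen to nitrogen.

The reactant, `C/[N:8]=[C:1](/[CH:6]=[C:5](/C)[O:2][C:7](C)=O)c1ccncc1`, is an open chain running N8, C1, C6, C5, O2, with an imine at one end and an enol ester at the other. N8 is double-bonded to C1 and carries a methyl group. C1 bears a pyridine ring, joined through the ring carbon opposite the ring nitrogen, and is singly bonded to C6. C6 carries one hydrogen and is double-bonded to C5. C5 bears a methyl group and O2. O2 is the ester oxygen that holds the acetyl group, whose carbon C7 has a methyl group and a carbonyl oxygen.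

The product, `C[C:5](=[O:2])/[CH:6]=[C:1](/c1ccncc1)[N:8](C)[C:7](C)=O`, is an isomer of the reactant, with the same atoms joined differently. In it, C7 is bonded to N8, and N8 is the nitrogen of an amide that also carries the methyl group and C1. O2 is the oxygen of a ketone, bound to C5, and C5 also bears its methyl group and C6.

Along the chain, N8-C1 drops to a single bond, C1-C6 rises to a double bond, C6-C5 drops to a single bond and C5-O2 rises to a double bond. In the product, the double bond from C1 to C6 has N8 and the pyridine ring at one end, and the ketone carbon C5 and a hydrogen at the other.

A reaction energy is the difference between the reactant and the product, each at its lowest located minimum; the energies are electronic, in the gas phase; one set of geometries, optimised at B3LYP-D3(BJ)/def2-SVP, serves both levels. The reaction energy of this step is -11.3 kcal/mol at B3LYP/def2-SVP, -11.0 kcal/mol at B3LYP-D3(BJ)/def2-SVP: the reaction energy shifts by +0.3 kcal/mol. Among the 156 steps counted for this class, the shift has a median of -2.9 kcal/mol, eight of ten from -5.6 kcal/mol to -1.0 kcal/mol; among those counted, this step lies over that span. With a further step of this class in hand, the estimate of the reaction energy at B3LYP-D3(BJ)/def2-SVP is the value at B3LYP/def2-SVP less 2.9 kcal/mol, allowing 2.7 kcal/mol, as far as that span reaches from the median; what the margin covers is the shift's spread among the counted steps, not the error of either level. Applied to this step, the rule turns -11.3 kcal/mol into -14.2 kcal/mol (less 2.9 kcal/mol); at B3LYP-D3(BJ)/def2-SVP the calculation gives -11.0 kcal/mol; the difference, 3.2 kcal/mol, is outside the margin.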